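`C/[C:6]([N:8]=[N+:5]=[N-:4])=[N:3]\c1cccc(Cl)c1`

A methyl group sits on C6 and a chlorophenyl ring, with its chlorine meta to the point of attachment, sits on N3 in `C/[C:6]([N:8]=[N+:5]=[N-:4])=[N:3]\c1cccc(Cl)c1>>C[c:6]1[n:8][n:5][n:4][n:3]1-c1cccc(Cl)c1`. As drawn, from left to right, this step is an azide-tetrazole ring closure.

What is the molecule on the left? It is an open chain in which C6 has three partners: the methyl group, N3 through a double bond, and N8 through a single bond. From N8 the azide chain runs on through N5 to N4, with a formal positive charge on N5 and a formal negative charge on N4. N4 stands at the free end of that chain, and N3 bears the aryl ring.

What is the molecule on the right? It is a five-membered ring of one carbon and four nitrogens, a tetrazole, and it carries no formal charges. Its atoms run C6, N8, N5, N4, N3 and back to C6.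

Which bonds are new, and which are gone? N3-N4 forms, joining the free end of the azide chain to the nitrogen that bears the aryl ring. No bond is gone as drawn.

What changes at C6? N3-C6 drops to a single bond, and C6-N8 rises to a double bond, while the adjoining N5-N8 drops to a single bond.

All energies are electronic energies in the gas phase; the two levels differ in how the energy is computed, not in the structures: the geometries are those of B3LYP-D3(BJ)/def2-SVP; reaction energies are differences between the reactant and the product, each at its lowest located minimum. From M06-2X/def2-TZVP to ωB97M-V/def2-TZVP this step's reaction energy goes from -14.2 kcal/mol to -17.0 kcal/mol; that is a shift of -2.8 kcal/mol. Among the 401 steps counted for this class, the same change of level shifts the reaction energy by -2.4 kcal/mol in the median, by -2.9 kcal/mol to -2.2 kcal/mol in eight of ten; this step is among those counted and lies inside that span. For a further step of this class, the reaction energy at ωB97M-V/def2-TZVP is estimated as the one at M06-2X/def2-TZVP less 2.4 kcal/mol, usually to within 0.5 kcal/mol (how far that span reaches from its median); such a margin covers the move from one level to the other and says nothing of the error left at the second. For this step the rule yields -14.2 kcal/mol less 2.4 kcal/mol, that is -16.6 kcal/mol; the calculation at ωB97M-V/def2-TZVP has -17.0 kcal/mol; the two values lie 0.4 kcal/mol apart, inside the margin.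

How often such an estimate holds was counted on some computed cases of the class; for further cases it may hold less often.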